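`O=[c:5]1[o:4][n:3][c:9](-[c:2]2ccc(C3CC3)cc2)[o:6]1>>O=[C:5]=[O:4].c1c[c:2]([N:3]=[C:9]=[O:6])ccc1C1CC1`

`O=[c:5]1[o:4][n:3][c:9](-[c:2]2ccc(C(F)F)cc2)[o:6]1>>O=[C:5]=[O:4].FC(F)c1cc[c:2]([N:3]=[C:9]=[O:6])cc1`

Taken from left to right as drawn, the one reaction is a loss of carbon dioxide from a dioxazolone to an isocyanate (the Lossen type) and so is the other.

The cyclopropyl member and the difluoromethyl member share one reacting core: in each, a single molecule on the left-hand side holds a five-membered ring of the atoms C5, O4, N3, C9 and O6, with an exocyclic oxygen on C5 and a benzene ring bound through C2 to C9. On the right-hand side of each stand two molecules. One is carbon dioxide, made up of C5, O4 and the exocyclic oxygen. The other is an aryl isocyanate, in which N3, C9 and O6 form a chain on C2. The bond changes are the same in both reactions. The right-hand side has a bond that the left-hand side lacks: C2-N3 forms. Three bonds are gone: C2-C9, N3-O4 and C5-O6 break. C9-O6, a single bond in the ring, rises to a double bond in the isocyanate, and O4-C5, also single in the ring, rises to a double bond in carbon dioxide. The one group that is changed stands on the benzene ring: the cyclopropyl member carries a cyclopropyl group there, the difluoromethyl member a difluoromethyl group. On both sides of each reaction, this group occupies the ring carbon para to C2. That carbon lies three ring bonds from C2, and the group stands neither on an atom whose bonds change nor next to one.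

Neither the level nor the medium changes: each number is a reaction energy at B3LYP-D3(BJ)/def2-SVP in the gas phase; a reaction energy is, for both members, the difference between the separate, relaxed molecules of the two sides, left-hand side subtracted from right-hand side; structures are not part of the comparison: reactants and products are those of B3LYP-D3(BJ)/def2-SVP, and so are the harmonic frequencies; two reaction energies within 1.0 kcal/mol of each other are too close to call; otherwise the more negative one is named as the lower; the conditions behind a free energy are an ideal gas at 1 atm for each molecule, and 298.15 K; two product molecules have more free motion than the one reactant had, and only the free energy counts that gain of entropy. Taken in electronic energy, the reaction energy is -39.9 kcal/mol in the cyclopropyl member's case and -41.7 kcal/mol in the difluoromethyl member's; the two differ by 1.8 kcal/mol, with the difluoromethyl member the lower. In free energy the cyclopropyl member shows a reaction energy of -54.2 kcal/mol, the difluoromethyl member one of -55.8 kcal/mol: the difluoromethyl member is lower in reaction energy by 1.6 kcal/mol. Run the difluoromethyl member's reaction forwards and the cyclopropyl member's backwards, on paper: the energy of that exchange is the difluoromethyl member's reaction energy less the cyclopropyl member's. As the kind of energy changes, the cyclopropyl member's reaction energy shifts by -14.3 kcal/mol, the difluoromethyl member's by -14.1 kcal/mol; that takes the difference from -1.8 kcal/mol to -1.6 kcal/mol: a change of 0.2 kcal/mol. The count for this class covers 269 pairs built from 190 reactions: the median sizes are 14.1 kcal/mol for the shift of a reaction energy and 0.3 kcal/mol for the change of a difference; in eight pairs out of ten the change stays at 0.6 kcal/mol or less; a lower member is named in electronic energy in 104 pairs; in free energy that member stays lower in 93, gives way in none, and the call is too close in 11; this pair is part of that count. In the case of one more pair from this class, take the difference as it stands in electronic energy and use that value in free energy: eight pairs out of ten stay within 0.6 kcal/mol; of the 104 ranked pairs the ranking survives in 93; the 0.3 kcal/mol of a difference compares with 14.1 kcal/mol for a reaction energy on its own: at least double; the 0.6 kcal/mol reflects how the differences scatter, not how accurate the harmonic treatment is. The rule, applied to this pair, misses by 0.2 kcal/mol, within the 0.6 kcal/mol allowed; and the difluoromethyl member keeps the lower reaction energy from electronic energy to free energy.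

How often such an estimate holds was counted on some computed cases of the class; for further cases it may hold less often.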